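The groups at the reacting atoms can be read straight from the step as drawn: `[cH:2]1[cH:5][n:9][n:10][cH:1][n:4]1.COC[C:6]#[C:7]C>>COC[C:6]1=[C:7](C)[C@H:1]2[N:10]=[N:9][C@@H:5]1[CH:2]=[N:4]2`. As drawn, from left to right, this step is a Diels-Alder reaction of an azine with an alkyne. The azine is an unsubstituted six-membered ring of three carbons and three nitrogens, with a hydrogen on each ring carbon. The two carbons that react, C1 and C5, lie three ring bonds apart in either direction, and a hydrogen is the only substituent on each. The alkyne is internal, and its two ends carry different groups: C7 has a methyl group, and C6 has a methoxymethyl group, which places an ether oxygen one carbon away from C6. The product is a single bicyclic molecule with C1 and C5 as its bridgeheads, joined by three bridges of two atoms each: C6 and C7, N9 and N10, C2 and N4. Two bonds are new: C5-C6 ties the methoxymethyl end of the alkyne to C5, and C1-C7 ties the methyl end to C1. No link between two ring atoms is gone outright. C6-C7 goes from a triple bond to a double bond. In the old ring, C5-N9, N10-C1, C2-C5 and C1-N4 each drop to a single bond, while N9-N10 and C2-N4 each rise to a double bond. In this class two molecules become one; the geometries, the harmonic frequencies and the energies all come from one level, B3LYP-D3(BJ)/def2-SVP in the gas phase; both reaction energies are differences between the separate, relaxed molecules of the two sides, product side less reactant side. This step's reaction energy: -31.3 kcal/mol in electronic energy, -28.6 kcal/mol with zero-point energy; the correction is +2.7 kcal/mol. Joining two molecules into one turns part of their free motion into vibrations; each vibration holds zero-point energy even at absolute zero, and the product side carries more of that energy: the surplus is the correction. Over all 30,156 computed steps in which two molecules become one, whatever their class, none larger than 28 non-hydrogen atoms, the corrections have +4.5 kcal/mol as their median, and four in five of them lie from +3.4 kcal/mol to +5.6 kcal/mol; where no class is known, the rule by the count of molecules serves: add 4.5 kcal/mol to the electronic reaction energy and keep a margin of 1.1 kcal/mol. That margin comes from the classes counted, most of them cycloadditions, and holds less often outside them. For the 182 steps counted in this class alone the correction has a median of +3.5 kcal/mol and spans +3.0 kcal/mol to +3.9 kcal/mol in four cases of five; this step lies under that range. The class's rule gives a further step's reaction energy with zero-point energy as its electronic reaction energy plus 3.5 kcal/mol, and its margin is 0.5 kcal/mol, that range's farthest reach from its median, which covers at least four in five of the counted steps; a margin here is on the correction alone, not on the reaction energy's own accuracy. For this step the estimate by the count of molecules is -26.8 kcal/mol, the computed value -28.6 kcal/mol: 1.8 kcal/mol away, outside the count's margin of 1.1 kcal/mol. By the class's median, -31.3 kcal/mol plus 3.5 kcal/mol, the estimate for this step is -27.8 kcal/mol: a gap of 0.8 kcal/mol to the computed -28.6 kcal/mol, outside the class's margin of 0.5 kcal/mol; here the class's rule comes nearer.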